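In the step `C[S:3][O:9][C:4]1([C:7]#[C:8]C(F)F)CCCC1>>C[S@:3](=[O:9])[C:8](C(F)F)=[C:7]=[C:4]1CCCC1`, S3 carries a methyl group and is bonded to O9, and O9 is also bonded to C4. C4 is a member of a cyclopentane ring and also carries the alkyne carbon C7; the other alkyne carbon, C8, bears a difluoromethyl group. As drawn, from left to right, this step is a [2,3]-sigmatropic rearrangement of a propargylic sulfenate to an allenyl sulfoxide. Reading the two sides against each other, C8-S3 forms and C4-O9 breaks. In the same step C7-C4 rises to a double bond and O9-S3 rises to a double bond, while the triple bond C8-C7 becomes a double bond. The methyl group stays on S3, the difluoromethyl group stays on C8, and the cyclopentane ring stays intact, with C4 now the end of a chain of three carbons joined by two double bonds. At the saddle point the reacting atoms form a ring of five atoms. That saddle point and the minima on both sides were optimised at B3LYP-D3(BJ)/def2-SVP; each other level named below is a single point on those geometries.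

How high is the barrier of this step? What does each level give for it, and for the energy of the product against the reactant? How far does each single point stand from the level of the geometry?

For the energies, here the level is B3LYP-D3(BJ)/def2-SVP in the gas phase, energies are told in electronic energy and a barrier is measured from the reactant at its lowest located minimum, save where something else is named. The climb to the saddle point comes out as a barrier of 16.6 kcal/mol at B3LYP-D3(BJ)/def2-SVP in the gas phase, in electronic energy, above the reactant at its lowest located minimum. A single point on these structures yields a barrier of 16.0 kcal/mol at PBE0-D3(BJ)/def2-SVP//B3LYP-D3(BJ)/def2-SVP in the gas phase, in electronic energy, above the reactant at its lowest located minimum. The next level in line gives a barrier of 16.4 kcal/mol at ωB97M-V/def2-TZVP//B3LYP-D3(BJ)/def2-SVP in the gas phase, in electronic energy, above the reactant at its lowest located minimum. The remaining single point gives a barrier of 18.8 kcal/mol at ωB97X-D/6-311+G(d,p)//B3LYP-D3(BJ)/def2-SVP in the gas phase, in electronic energy, above the reactant at its lowest located minimum.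

Now the product, with its new bond between C8 and S3. The minima as optimised carry a reaction energy of 3.3 kcal/mol at B3LYP-D3(BJ)/def2-SVP in the gas phase, in electronic energy, between the reactant and the product, each at its lowest located minimum. The first single point on them brings a reaction energy of 1.5 kcal/mol at PBE0-D3(BJ)/def2-SVP//B3LYP-D3(BJ)/def2-SVP in the gas phase, in electronic energy, between the reactant and the product, each at its lowest located minimum. The second brings a reaction energy of -4.8 kcal/mol at ωB97M-V/def2-TZVP//B3LYP-D3(BJ)/def2-SVP in the gas phase, in electronic energy, between the reactant and the product, each at its lowest located minimum. The third brings a reaction energy of 1.1 kcal/mol at ωB97X-D/6-311+G(d,p)//B3LYP-D3(BJ)/def2-SVP in the gas phase, in electronic energy, between the reactant and the product, each at its lowest located minimum.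

What remains is the barrier of each single point against that of the level of the geometry. For the first of them, in electronic energy in the gas phase, the change from B3LYP-D3(BJ)/def2-SVP to PBE0-D3(BJ)/def2-SVP//B3LYP-D3(BJ)/def2-SVP moves the barrier, counted from the reactant at its lowest located minimum, by 0.6 kcal/mol: the two values count as about the same. For the second, in electronic energy in the gas phase, the change from B3LYP-D3(BJ)/def2-SVP to ωB97M-V/def2-TZVP//B3LYP-D3(BJ)/def2-SVP moves the barrier, counted from the reactant at its lowest located minimum, by 0.2 kcal/mol: the two values count as about the same. For the third, in electronic energy in the gas phase, the change from B3LYP-D3(BJ)/def2-SVP to ωB97X-D/6-311+G(d,p)//B3LYP-D3(BJ)/def2-SVP raises the barrier, counted from the reactant at its lowest located minimum, by 2.2 kcal/mol.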